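Start with what sits on the reacting atoms, and read it off the drawing: `N#Cc1ccc([N:7]=[N+:1]=[N-:9])cc1.C/[CH:4]=[CH:6]/C=O>>C[C@H:4]1[N:9]=[N:1][N:7](c2ccc(C#N)cc2)[C@@H:6]1C=O`. As drawn, from left to right, this step is a 1,3-dipolar cycloaddition of an azide to an alkene. What are the two molecules? On the left you have an aryl azide: a benzene ring with a cyano group para to the azide chain, and that chain runs N7, N1, N9. N7 is the atom joined to the ring, N1 in the middle carries the formal positive charge, and N9 at the end carries the formal negative charge. The partner is an aldehyde whose double bond C6-C4 is drawn trans. What sits on those two carbons? C4 carries a methyl group and one hydrogen; C6 carries the aldehyde group and one hydrogen. Which end of the azide meets which carbon? Two bonds form: N7-C6 joins the nitrogen bearing the aryl group to the carbon bearing the aldehyde group, and N9-C4 joins the end nitrogen to the carbon bearing the methyl group. C6-C4 drops to a single bond, and N7-N1 drops to a single bond. What do you get? You get a five-membered ring of C4, N9, N1, N7 and C6, and the product carries no formal charges. C4 and C6 are drawn as stereocentres in it. The transition state is s-trans: the oxygen of the carbonyl group on C6 lies on the side of its bond to C6 away from the double bond C6-C4. The zero of every barrier is the separated molecules; one level serves throughout, B3LYP-D3(BJ)/def2-SVP, and the energies are electronic; the structures are the gas-phase ones throughout, and a solvent model is laid on them in single-point calculations. In the gas phase this step's barrier is 12.7 kcal/mol; in a conductor-like polarizable continuum model of toluene it is 14.0 kcal/mol, a shift of +1.3 kcal/mol with the change of medium. Looking at all 759 counted steps of this class, the same change of medium shifts the barrier by +0.9 kcal/mol in the median, and by +0.4 kcal/mol to +1.6 kcal/mol in eight of ten; this step belongs to those counted and lies within that span. Where a further step of this class comes in, to get the barrier in the conductor-like model of toluene, add 0.9 kcal/mol to the one in the gas phase; the margin that goes with the estimate is 0.7 kcal/mol (so far does the span reach from its median); the margin takes up the spread of the shift: how near a continuum model comes to a real solvent is another matter; at 0.7 kcal/mol the margin is over half of the median's 0.9 kcal/mol: the rule says which way the barrier shifts rather than how far. Worked through for this step, 12.7 kcal/mol plus 0.9 kcal/mol equals 13.6 kcal/mol, and the calculation in the conductor-like model of toluene has 14.0 kcal/mol, a distance of 0.4 kcal/mol, inside the margin; the barrier in the gas phase, left as it is, lies 1.3 kcal/mol from the value computed in the conductor-like model of toluene.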